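On the left of `Nc1cc([NH2:1])[nH:9]c1>>Nc1c[c-]([NH3+:1])[n:9]c1`, the ring nitrogen N9 bears the hydrogen H9, and the ring carbon next to N9 bears the amino group of N1. What changes in this step is this: a hydrogen-nitrogen bond forms and a hydrogen-nitrogen bond breaks; the class of this step holds steps that start from one molecule, taken from two public data sets and computed anew, that share one pattern of such changes with it. Of a structure only the changing bonds, and which of them have an atom in common, decide on membership; 10 non-hydrogen atoms is the largest member's size.

What is the reactant? It is a pyrrole with two amino groups: a five-membered ring of four carbons and the one nitrogen N9, with no formal charge anywhere. One amino group is that of N1. The second amino group stands on a ring carbon that has a hydrogen-bearing ring carbon on either side. One of these two neighbours is bonded to N9, and the other to the ring carbon of N1.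

Which bonds change? N9-H9 breaks and N1-H9 forms, in the same step. N1 and N9 are both bonded to one ring carbon, and H9 shifts between these two nitrogens with that carbon alone between them.

What is new in the product? N1 now bears three hydrogens and a formal positive charge. The ring carbon bonded to N1 bears a formal negative charge, and N9 bears no hydrogen, with bonds to its two ring neighbours alone.

The two barriers are taken from the minimum at the reactant end of the path; one level serves throughout, B3LYP-D3(BJ)/def2-SVP, for geometries and harmonic frequencies too; free energies are for an ideal gas at 1 atm, 298.15 K; in this class one molecule passes through the saddle point. A Gibbs free energy of activation adds to the electronic barrier the changes in zero-point energy, thermal enthalpy and, times minus the temperature, entropy. This step's barrier goes from 52.0 kcal/mol in electronic energy to 50.9 kcal/mol in free energy: by -1.1 kcal/mol. Counted over 60 of the class's steps, the correction has a median of -3.3 kcal/mol; the middle four fifths reach from -4.0 kcal/mol to -2.1 kcal/mol; the step told here lies over that range. With only the electronic barrier of a further step in hand: take off 3.3 kcal/mol, keep 1.2 kcal/mol as margin; at least four of five counted steps lay inside. On this step the rule predicts 48.7 kcal/mol, the calculation finds 50.9 kcal/mol, 2.2 kcal/mol away, outside the margin.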